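Two bonds are at stake in `C[C@:3]1([C:6](=O)CC#N)[CH:7]=[CH:1][CH:2]=[CH:9]1>>C[C:3]1=[CH:9][CH:2]=[CH:1][C@@H:7]1[C:6](=O)CC#N`: C6-C7 has to form, and C6-C3 has to break. Let us read the left side slowly, the way we would read it off the board. The ring in the drawn reactant is a five-membered carbon ring. Going round it we meet C3, C7, C1, C2 and C9, and then we are back at C3. C3 carries a methyl group and an acyl group and has no hydrogen. C6 is the carbonyl carbon of that acyl group, and it also bears a methylene group with the cyano group on it. On the right side the same acyl group stands on C7, which carries one hydrogen, while C3 holds on to its methyl group. C7 is bonded to C3, so C6 passes between two neighbouring ring atoms.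

The ring has to rearrange its drawn double bonds as well. C7-C1 drops to a single bond and C2-C9 drops to a single bond, while C3-C9 rises to a double bond and C1-C2 rises to a double bond.

The step drawn here, read from left to right, is a [1,5]-sigmatropic shift of an acyl group around a cyclopentadiene ring.

What remains open is how the path carries C6 across, and we need our conventions on the board for that. For the energies, barriers are counted from the minimum at the reactant end of the path; unless something else is named they are given in electronic energy, in the gas phase, at B3LYP-D3(BJ)/def2-SVP. For the bonds, the charges are IAO charges and the bond orders are of Wiberg's kind, in the IAO basis.

We keep our eyes on C6 and on the two bonds that it shares, C6-C7 and C6-C3. 25% into the stretch of the path in which the bonds change, the electronic energy at B3LYP-D3(BJ)/def2-SVP in the gas phase stands at 11.0 kcal/mol above the minimum at the reactant end of the path; C6-C7 is 2.10 Å long (bond order 0.15), C6-C3 is 1.63 Å long (0.80).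

Where does the transition state lie? The transition state comes at 48% of the stretch of the path in which the bonds change.

How high does that saddle point stand? The calculation arrives at a 19.7 kcal/mol barrier in electronic energy above the minimum at the reactant end of the path at B3LYP-D3(BJ)/def2-SVP in the gas phase. Beside it we write a 22.1 kcal/mol barrier in electronic energy above the minimum at the reactant end of the path at ωB97M-V/def2-TZVP//B3LYP-D3(BJ)/def2-SVP in the gas phase.

Do C6-C3 and C6-C7 change together, or one after the other? Along the path C6-C3 and C6-C7 change together. Along the path the bonds change in one stage.

Which of the two has come further at the saddle point, C6-C3 or C6-C7? C6-C3 and C6-C7 are about equally far along at the transition state.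

How far have the bond changes come there on average? Judged by how far the bond changes have come at the transition state, 49% on average (under 40% early, over 60% late), the transition state is central; the per cent of the stretch says where it lies on the way, which is another measure.

We return to C6-C7 and C6-C3 once more. 75% into the stretch of the path in which the bonds change, the electronic energy at B3LYP-D3(BJ)/def2-SVP in the gas phase stands at 9.0 kcal/mol above the minimum at the reactant end of the path; C6-C7 is 1.60 Å long (bond order 0.84), C6-C3 is 2.14 Å long (0.12).

At 75% of that stretch the path is not yet at its end: the energy there lies 11.7 kcal/mol above the minimum at the product end of the path. Across the step as drawn, the calculation finds a reaction energy in electronic energy between the minima at the two ends of the path at B3LYP-D3(BJ)/def2-SVP in the gas phase that comes to -2.7 kcal/mol.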